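Bonds to make and bonds to change, read on the 3,5-difluorophenyl member: `C[N-:7][N+:1]#[C:9]C(F)(F)F.Fc1cc(F)cc([C:2]#[N:4])c1>>C[n:7]1[n:1][c:9](C(F)(F)F)[n:4][c:2]1-c1cc(F)cc(F)c1`. Two bonds have to form, C9-N4 and N7-C2. Nothing is drawn as breaking outright. C9-N1 and N4-C2 are triple bonds on the left of the arrow and ring bonds on the right, and N1-N7 stands on both sides. Going round the new ring as drawn: N7, N1, C9, N4, C2, then back to N7, five atoms. All four members share this bond list, and at the transition state the reacting atoms form a ring of five atoms in each of them.

One partner stays the same throughout: `C[N-:7][N+:1]#[C:9]C(F)(F)F`. N7 carries a methyl group and a formal minus charge, N1 carries a formal plus charge, and C9 carries the trifluoromethyl group. The other partner brings C2 and N4 as a cyano group, and this is where the members differ. Taken in the order 3,5-difluorophenyl, propyl, 3-chlorophenyl, methoxymethyl, they are `N#Cc1cc(F)cc(F)c1`, `CCCC#N`, `N#Cc1cccc(Cl)c1` and `COCC#N`.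

The varied group sits directly on C2, one of the atoms taking a new bond, and the atom through which it is attached is two bonds away from N4. As drawn, the four fall into two pairs. In 3,5-difluorophenyl and 3-chlorophenyl, a carbon of a phenyl ring is bonded to C2. The first has fluorine at both meta positions and the second has chlorine at one, and neither has a halogen on the ring carbons next to the point of attachment. In propyl and methoxymethyl, a methylene carbon is bonded to C2, and each chain has three heavy atoms. The next atom along the chain is carbon in propyl and oxygen in methoxymethyl.

Open questions for these notes. How high is the climb to the transition state for each member, and how far apart do the four lie? Do the two drawn pairs separate in any quantity at all?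

Convention for everything below: energies are given in electronic energy at ωB97M-V/def2-TZVP//B3LYP-D3(BJ)/def2-SVP in the gas phase, unless something else is named, and a barrier is counted from the complex of the two partners. Lining up the four, in rising order of the barrier in electronic energy above the complex of the two partners at ωB97M-V/def2-TZVP//B3LYP-D3(BJ)/def2-SVP in the gas phase: the 3-chlorophenyl member, 12.7 kcal/mol, and the propyl member, 12.7 kcal/mol, and the 3,5-difluorophenyl member, 12.9 kcal/mol, and the methoxymethyl member, 13.0 kcal/mol, about the same. Across the series that leaves a range of 0.3 kcal/mol between the lowest and the highest value of the barrier in electronic energy above the complex of the two partners at ωB97M-V/def2-TZVP//B3LYP-D3(BJ)/def2-SVP in the gas phase in the series.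

Next quantity: the energy between the two ends of the path. How does it run across the four? Computed over the members, in rising order of the reaction energy in electronic energy between the minima at the two ends of the path at ωB97M-V/def2-TZVP//B3LYP-D3(BJ)/def2-SVP in the gas phase: the methoxymethyl member, -85.9 kcal/mol, and the 3,5-difluorophenyl member, -85.2 kcal/mol, and the 3-chlorophenyl member, -85.0 kcal/mol, about the same; the propyl member, -83.5 kcal/mol.

Now the transition state itself. How far have the new bonds come, and how does charge sit on the reacting atoms? A note on terms: by bond order is meant the Wiberg bond order in the IAO basis, by charge the IAO charge, at B3LYP-D3(BJ)/def2-SVP. As for position along the path, the transition state is early in all four members.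

One bond at a time, then, with C9-N4 up for inspection. Here C9-N4 has made 22% of its change in bond order at the transition state of the 3,5-difluorophenyl member, and C9-N4 has made 24% of its change in bond order at the transition state of the propyl member. In the remaining two, C9-N4 has made 23% of its change in bond order at the transition state of the 3-chlorophenyl member, and C9-N4 has made 19% of its change in bond order at the transition state of the methoxymethyl member.

The other new bond gets the same look. Here N7-C2 has made 12% of its change in bond order at the transition state of the 3,5-difluorophenyl member, and N7-C2 has made 11% of its change in bond order at the transition state of the propyl member. Again for the remaining two, N7-C2 has made 11% of its change in bond order at the transition state of the 3-chlorophenyl member, and N7-C2 has made 14% of its change in bond order at the transition state of the methoxymethyl member.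

Charge next, one atom at a time, beginning at C2, where the varied group sits. In rising order of the charge on C2 at the transition state: the methoxymethyl member, 0.13 e; the 3,5-difluorophenyl member, 0.16 e, and the 3-chlorophenyl member, 0.17 e, and the propyl member, 0.18 e, about the same. N7 is the atom bonding to C2. In rising order of the charge on N7 at the transition state: the 3-chlorophenyl member, -0.24 e, and the propyl member, -0.24 e, and the 3,5-difluorophenyl member, -0.23 e, about the same; the methoxymethyl member, -0.20 e.

That leaves the other pair of reacting atoms, C9 and N4, member by member. The calculation places C9 with a charge of 0.00 e at the transition state of the 3,5-difluorophenyl member, next to N4 with a charge of -0.22 e. Then comes C9 with a charge of 0.00 e at the transition state of the 3-chlorophenyl member, with N4 with a charge of -0.22 e. The chains bring C9 with a charge of -0.01 e at the transition state of the propyl member, alongside N4 with a charge of -0.24 e. Finally, there is C9 with a charge of -0.02 e at the transition state of the methoxymethyl member, beside N4 with a charge of -0.25 e.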